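The forecaster could see the structures and the bonds that change, and it could see no calculated number. The reaction as drawn is `C[C@@]1(c2ccc([CH:8]=[O:5])c3[C@H](OC(=O)[C@@H](C)c32)O)CCCC(C)(C)C1.C1CC[CH:11]=[C:6]([N:4]2CCC[C@H]2[C:3](=O)[OH:2])C1>>c1c(c2c([C@@H](C(=O)O[C@@H]2O)C)c([C@@]2(CCCC(C)(C)C2)C)c1)[C@H:8]([C@@H:11]1CCCC/[C:6]1=[N+:4]1\[C@H]([C:3]([O-:2])=O)CCC1)[OH:5]`.

As drawn, the step is an addition of a proline enamine to an aldehyde.

Which bonds change? C8 is the aldehyde carbon of the substrate and O5 is its oxygen. In the cyclohexanone proline enamine, C11 is doubly bonded to C6, N4 stands on C6, and H2 is the acid hydrogen on O2. Between the two sides of the drawing, C8-C11 and O5-H2 form and H2-O2 breaks. C6-C11 becomes a single bond, N4-C6 becomes a double bond and C8-O5 drops to a single bond. In the product N4 bears a positive charge and O2 a negative one.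

How high should the barrier be? The forecaster reasoned that attack of C11 on C8 alone would put a costly negative charge on O5 next to an iminium nitrogen. It reasoned that the acid would ease that cost by delivering H2 to O5. It judged the enamine a good nucleophile. The forecaster thought the charge-separated product would be poorly stabilized, and it expected this to raise the barrier. Tightening the cyclic structure should add a further cost on top of the electronic barrier.

Where should H2 sit at the saddle point? The forecaster reasoned that carbon-carbon bond formation should come first and that the proton should follow. It reasoned that a pyramidal C8 would make O5 much more basic than the carboxylate. H2 should be shared between O2 and O5, with the O2 side stretched beyond a normal acid bond. The forecaster expected H2 to stay slightly closer to O2 than to O5.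

Now the calculation. For all that comes, gas-phase free energy (298 K and 1 atm, low modes after Grimme) is meant, counted from the two partners' complex, save where noted. The geometries and energies rest on OrbMol v2 (a neural network potential).

How high does the step stand? This addition has a barrier of 14.2 kcal/mol. The blind guess of 14.0 kcal/mol for the barrier lies 0.2 kcal/mol under the calculated value. The barrier comes from a single initial conformer.

What of the energy of the product? This step shows a reaction energy of 4.4 kcal/mol from one end of the path to the other.

Next the bonds, where Wiberg bond orders come from GFN2-xTB. The new carbon-carbon bond shows C8-C11 measuring 1.95 Å in the transition state and C8-C11 with a bond order of 0.47. The product has a C8-C11 distance of 1.59 Å at the product end of the path. The enamine part has C6-C11 with a bond order of 1.28 at the saddle and N4-C6 with a bond order of 1.42. The aldehyde and acid groups have C8-O5 with a bond order of 1.37 and O2-C3 with a bond order of 1.25.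

What becomes of the proton? The two bonds to H2 carry H2-O2 with a bond order of 0.64 and O5-H2 with a bond order of 0.19. The acid group of the reactant has an H2-O2 separation of 0.98 Å at the path's reactant end. Next comes H2-O2 measuring 1.05 Å at the saddle. The guess of 1.15 Å for H2-O2 is 0.10 Å longer than the calculated value.

On the O5 side, the product has O5-H2 measuring 0.99 Å at the end of the path. Beside it stands O5-H2 measuring 1.43 Å at the saddle point. The guess of 1.28 Å for O5-H2 is 0.15 Å shorter than the calculated value. The potential approximates ωB97M-V/def2-TZVPD. A fit to DFT on similar steps lowered the energy of the saddle point by three tenths of a kcal/mol.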